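`C[Si](C)(C)C[C:3]([CH:6]=[CH2:1])=[N+:2]=[N-:5]`

The bond C1-N5 has to be made, and the drawn reaction shows where it goes: `C[Si](C)(C)C[C:3]([CH:6]=[CH2:1])=[N+:2]=[N-:5]>>C[Si](C)(C)C[C:3]1=[CH:6][CH2:1][N:5]=[N:2]1`. C1 is the methylene end of the vinyl group, and C6 is the inner carbon of that group, bonded to C3. C3 is the diazo carbon and carries the trimethylsilylmethyl group on both sides. N2 is the inner nitrogen of the diazo group and N5 the terminal one. No bond breaks as drawn. Three further bonds shift: C1-C6 drops to a single bond, C6-C3 rises to a double bond, and C3-N2 drops to a single bond. N2-N5 is drawn as a double bond on both sides. In the reactant N2 bears a formal positive charge and N5 a formal negative one, and in the product both are neutral.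

The drawn reactant has no ring, and the drawn product has a five-membered ring. Read around that ring, the atoms run C3, C6, C1, N5, N2, and N2 is joined back to C3.

The step drawn here, read from left to right, is a 1,5-electrocyclisation of a vinyldiazo compound to a 3H-pyrazole.

To follow this step along its path, energies and bond orders are needed, and both come from the calculation. The level is B3LYP-D3(BJ)/def2-SVP in the gas phase and the energies are given in electronic energy, unless something else is named; a barrier is counted from the minimum at the reactant end of the path. By bond order is meant the Wiberg bond order in the IAO basis, by charge the IAO charge.

The pair of atoms to watch is C1 and N5, the two ends of the new bond. At 26% of the stretch of the path in which the bonds change the electronic energy at B3LYP-D3(BJ)/def2-SVP in the gas phase is 21.1 kcal/mol above the minimum at the reactant end of the path, with C1-N5 at 2.37 Å (bond order 0.28).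

Where does the transition state lie on this stretch? The transition state comes at 39% of the stretch of the path in which the bonds change. Judged by how far the bond changes have come, the transition state is early.

How high is it? The saddle point carries a 23.2 kcal/mol barrier in electronic energy above the minimum at the reactant end of the path at B3LYP-D3(BJ)/def2-SVP in the gas phase. Beside it stands a 23.2 kcal/mol barrier in electronic energy above the minimum at the reactant end of the path at ωB97M-V/def2-TZVP//B3LYP-D3(BJ)/def2-SVP in the gas phase.

Do C1-N5, C1-C6, C6-C3, C3-N2 and N2-N5 change together or one after the other? Along the path the bonds change in one stage.

At which point of the stretch does the new bond C1-N5 reach its midpoint? C1-N5 is half changed at 48% of the stretch of the path in which the bonds change.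

Now back to C1 and N5, the atoms of the new bond. At 97% of the stretch of the path in which the bonds change the electronic energy at B3LYP-D3(BJ)/def2-SVP in the gas phase is 6.4 kcal/mol below the minimum at the reactant end of the path, with C1-N5 at 1.59 Å (bond order 0.95).

At 97% of that stretch the path is not yet at its end: the energy there lies 4.3 kcal/mol above the minimum at the product end of the path. The step has a -10.7 kcal/mol reaction energy in electronic energy between the minima at the two ends of the path at B3LYP-D3(BJ)/def2-SVP in the gas phase. On the same geometries the more reliable ωB97M-V/def2-TZVP gives this step a reaction energy of -18.4 kcal/mol.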